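In this case the forecaster could see the drawn structures and the list of bonds that change, and it could see no number of the calculation. The reaction as drawn is `C[CH2:7][C:4](N)(N)[C@H:9](C)[OH:3]>>C[CH2:7][C@H:9](C)[C:4](N)(N)[OH:3]`. C4 carries two amino groups and the ethyl group, which is attached through C7. C9 carries a methyl group and the hydroxyl oxygen O3. C4 and C9 stay bonded to each other throughout. C4-C7 and C9-O3 break, while C9-C7 and C4-O3 form. The atoms C4, C7, C9 and O3 make up the reacting ring of four atoms.

The forecaster reasoned that two sigma bonds would break and two would form in one motion, through a four-centre arrangement that it thought forbidden in the suprafacial sense. It reasoned that the amino groups on C4 would support positive character there as C7 departed. The forecaster pictured O3 arriving with hydroxide-like character, and it pictured the ethyl group moving with carbanion-like character toward C9. The forecaster concluded that this polarisation would bring the barrier below that of a purely hydrocarbon exchange, but that it could not remove the penalty of the four-centre ring. The forecaster expected both bonds to C4 to be partly made or partly broken at the transition state. The oxygen should arrive somewhat more readily because of the amino groups on C4. The forecaster mistook reactant and product for amino alcohols of one type, although only the product has its hydroxyl on the carbon that carries the amino groups, and reasoned from this that they would lie close in energy, so that the transition state should be central.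

The height of the exchange comes next, and here barriers are counted from the minimum at the reactant end of the path; unless something else is named they are given in electronic energy, in the gas phase, at B3LYP-D3(BJ)/def2-SVP. The calculation gives a 90.8 kcal/mol barrier in electronic energy above the minimum at the reactant end of the path at B3LYP-D3(BJ)/def2-SVP in the gas phase. The blind forecast of 52.0 kcal/mol for the barrier in electronic energy above the minimum at the reactant end of the path at B3LYP-D3(BJ)/def2-SVP in the gas phase came out 38.8 kcal/mol too low. Between the two ends of the path stands a 0.1 kcal/mol reaction energy in electronic energy between the minima at the two ends of the path at B3LYP-D3(BJ)/def2-SVP in the gas phase.

The optimised saddle point has a single imaginary frequency of 691i cm-1. Turning to its geometry, the breaking bond to the ethyl carbon runs from a C4-C7 distance of 1.54 Å at the reactant end of the path to a C4-C7 distance of 2.37 Å at the transition state. The forecast of 2.05 Å for C4-C7 came out 0.32 Å too short. The new bond to the oxygen has a C4-O3 distance of 1.45 Å at the product end of the path at one end of the comparison and a C4-O3 distance of 2.39 Å at the transition state at the other. For this bond, the forecast of 2.00 Å for C4-O3 came out 0.39 Å too short. Around C9, the oxygen departs from a C9-O3 distance of 1.41 Å at the reactant end of the path and stands at a C9-O3 distance of 2.00 Å at the transition state. The ethyl carbon, arriving at the same centre, has a C9-C7 distance of 2.19 Å, with a C9-C7 distance of 1.54 Å at the product end of the path as its end point. The motion of the saddle point is centred on C9: of the stretching of the four forming and breaking bonds in the imaginary mode, C9-O3 makes up 45%, and of the stretching of the four forming and breaking bonds in the imaginary mode, C9-C7 makes up 39%.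

Charges and bond orders describe the same structure in another way, and the bond orders are of Wiberg's kind, in the IAO basis and the charges are IAO charges. The migrating oxygen appears as O3 with a charge of -0.56 e at the reactant end of the path and O3 with a charge of -0.83 e at the transition state. The migrating carbon appears as C7 with a charge of -0.24 e at the reactant end of the path and C7 with a charge of -0.38 e at the transition state. The calculation pairs C4 with a charge of 0.22 e at the reactant end of the path with C4 with a charge of 0.36 e at the transition state. At the other ring carbon the pair is C9 with a charge of 0.12 e at the reactant end of the path and C9 with a charge of 0.02 e at the transition state.

How far has each bond come? C4-C7 has made 80% of its change in bond order, and C9-O3 has made 65% of its change in bond order. Of the two new bonds, C9-C7 has made 37% of its change in bond order, and C4-O3 has made 4% of its change in bond order. The guess that the oxygen would arrive more readily does not hold: C4-O3 is the least advanced of these bonds. The four forming and breaking bonds have made 47% of their change in bond order on average, and the saddle point has a synchronicity of 0.63 at the transition state. On its place along the path, the blind forecast that the transition state would be central holds: the transition state is central.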